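`[H]/N=[CH:9]/[CH2:8][OH:1]`

The atoms at which the bonds change, O1, H1, C9 and C8, close a ring of four atoms at the transition state, and the whole event can be read from that ring. The reactant `[H]/N=[CH:9]/[CH2:8][OH:1]` carries a hydroxyl group, O1 with H1, on the methylene carbon C8. C8 is in turn joined to the imine carbon C9. The products are `[O:1]=[CH2:8]` and `N=[CH2:9]`. Reading one side against the other, O1-H1 breaks, C8-C9 breaks, C9-H1 forms, and C8-O1 rises to a double bond. The hydrogen thus crosses the ring from oxygen to carbon while the carbon skeleton is cut into two fragments.

The drawn structures leave several matters open. Where on the path does the transition state lie? Do the bond changes come in a single stage or in separate ones? How far has each bond come at the saddle point? And how high is the barrier for a transfer through so small a ring?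

Two conventions are needed to follow the path. For the energies, the level is B3LYP-D3(BJ)/def2-SVP in the gas phase and the energies are given in electronic energy, unless something else is named; a barrier is counted from the minimum at the reactant end of the path. For the electronic descriptors, the charges are IAO charges and the bond orders are of Wiberg's kind, in the IAO basis.

The place to begin is the reactant end of the stretch, with attention to the distance that H1 has yet to cross to C9 and to the state of the two bonds that are to break: at 6% of the stretch of the path in which the bonds change the electronic energy at B3LYP-D3(BJ)/def2-SVP in the gas phase is 40.5 kcal/mol above the minimum at the reactant end of the path, with C9-H1 at 2.08 Å (bond order 0.01), O1-H1 at 0.97 Å (0.82), C8-C9 at 1.87 Å (0.88).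

The next thing to locate is the saddle point itself. In the calculation, the transition state lies at 46% of the stretch of the path in which the bonds change, and judged by how far the bond changes have come, the transition state is central. As to the course of the bond changes, along the path the bonds change in one stage.

What remains is the standing of the individual bonds there. For the hydrogen transfer, at the transition state, C9-H1 is less advanced than O1-H1. For the skeleton against the new bond to hydrogen, C8-C9 is further along than C9-H1 at the transition state. The midpoints of the separate changes can also be given. O1-H1 is half changed at 37% of the stretch of the path in which the bonds change, and C8-C9 is half changed at 42% of that stretch. For the new bond, C9-H1 is half changed at 56% of that stretch.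

Beyond the saddle point the features to inspect are the contact that H1 keeps with O1, the bond it now has to C9, and what is left between the two carbon atoms: at 76% of the stretch of the path in which the bonds change the electronic energy at B3LYP-D3(BJ)/def2-SVP in the gas phase is 66.6 kcal/mol above the minimum at the reactant end of the path, with C9-H1 at 1.07 Å (bond order 0.75), O1-H1 at 1.74 Å (0.01), C8-C9 at 2.06 Å (0.12).

There remains the height of the pass. The path's own top corresponds to a barrier in electronic energy above the minimum at the reactant end of the path at B3LYP-D3(BJ)/def2-SVP in the gas phase that comes to 95.9 kcal/mol. A single-point evaluation on the same geometries yields a barrier in electronic energy above the minimum at the reactant end of the path at ωB97M-V/def2-TZVP//B3LYP-D3(BJ)/def2-SVP in the gas phase that comes to 98.3 kcal/mol.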